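Look first at what sits on the reacting atoms in `C=C/[CH:4]=[N+:6](/C)[O-:3].C[C:1](C)=[CH2:8]>>C=C[C@H:4]1[N:6](C)[O:3][CH2:8][C:1]1(C)C`. C4 bears a vinyl group and one hydrogen, and a double bond ties it to N6. N6 carries a methyl group and O3, with a positive charge on N6 and a negative charge on O3. In the other partner, C1 bears two methyl groups, while C8 is a bare methylene end. C4-C1 forms and O3-C8 forms. C4-N6 drops to a single bond, and C1-C8 drops to a single bond. The product holds a ring of five atoms.

As drawn, from left to right, this step is a 1,3-dipolar cycloaddition of a nitrone to an alkene.

The forecaster reasoned that the alkene had no strong polarization to lower the barrier. It reasoned that the two methyl groups on C1 would push the barrier up somewhat. The forecaster argued that the vinyl group stabilized the reactant through conjugation, and that this conjugation would be partly given up at the saddle point. For the overall energy, the forecaster reasoned that two pi bonds would be traded for two sigma bonds. It thought that the lost conjugation would reduce the energy released, and that the step would still be clearly downhill.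

Now for the numbers. The setting, unless another is named: electronic energy, ωB97M-V/def2-TZVP//B3LYP-D3(BJ)/def2-SVP, the gas phase, with a barrier measured from the separated molecules. The calculation arrives at a barrier of 21.6 kcal/mol at ωB97M-V/def2-TZVP//B3LYP-D3(BJ)/def2-SVP in the gas phase, in electronic energy, above the separated molecules. The blind forecast of 19.0 kcal/mol for the barrier in electronic energy above the separated molecules at ωB97M-V/def2-TZVP//B3LYP-D3(BJ)/def2-SVP in the gas phase lies 2.6 kcal/mol under the calculated value.

Zero-point energy is the first correction, and with it the step stands at a barrier of 23.1 kcal/mol at ωB97M-V/def2-TZVP//B3LYP-D3(BJ)/def2-SVP in the gas phase, in electronic energy with zero-point energy, above the separated molecules. The enthalpy count comes to a barrier of 22.2 kcal/mol at ωB97M-V/def2-TZVP//B3LYP-D3(BJ)/def2-SVP in the gas phase, in enthalpy, above the separated molecules. The free energy of activation is the climb in free energy from the starting point to the saddle point, the quantity that goes with the speed of a step at a given temperature and standard state. Its harmonic form comes out as a barrier of 36.1 kcal/mol at ωB97M-V/def2-TZVP//B3LYP-D3(BJ)/def2-SVP in the gas phase, in free energy (harmonic, 1 atm), above the separated molecules. Treating the low modes separately brings a barrier of 36.3 kcal/mol at ωB97M-V/def2-TZVP//B3LYP-D3(BJ)/def2-SVP in the gas phase, in free energy (low modes after Grimme, 1 atm), above the separated molecules. A change of standard state brings a barrier of 34.2 kcal/mol at ωB97M-V/def2-TZVP//B3LYP-D3(BJ)/def2-SVP in the gas phase, in free energy (harmonic, 1 M), above the separated molecules, and beside it a barrier of 34.4 kcal/mol at ωB97M-V/def2-TZVP//B3LYP-D3(BJ)/def2-SVP in the gas phase, in free energy (low modes after Grimme, 1 M), above the separated molecules.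

Where else can the count begin? The two partners also form a complex at the reactant end of the path. From that minimum the calculation has a barrier of 25.4 kcal/mol at ωB97M-V/def2-TZVP//B3LYP-D3(BJ)/def2-SVP in the gas phase, in electronic energy, above the complex of the two partners. The free-energy count from there comes to a barrier of 29.9 kcal/mol at ωB97M-V/def2-TZVP//B3LYP-D3(BJ)/def2-SVP in the gas phase, in free energy (harmonic, 1 M), above the complex of the two partners.

The gap between the two starting points has a figure of its own. Counted from the complex of the two partners the barrier in electronic energy at B3LYP-D3(BJ)/def2-SVP in the gas phase is 5.6 kcal/mol higher than counted from the separated molecules. Keep basis-set superposition in mind: with a double-zeta basis, partners that sit close use each other's basis functions, so the complex and the saddle point both come out a few kcal/mol too low relative to the separated molecules.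

Now to where the step leads. The step has a reaction energy of -27.0 kcal/mol at ωB97M-V/def2-TZVP//B3LYP-D3(BJ)/def2-SVP in the gas phase, in electronic energy, between the separate, relaxed molecules of the two sides. The blind forecast of -29.0 kcal/mol for the reaction energy in electronic energy between the separate, relaxed molecules of the two sides at ωB97M-V/def2-TZVP//B3LYP-D3(BJ)/def2-SVP in the gas phase lies 2.0 kcal/mol under the calculated value and counts as a hit. The path has a reaction energy of -23.2 kcal/mol at ωB97M-V/def2-TZVP//B3LYP-D3(BJ)/def2-SVP in the gas phase, in electronic energy, between the minima at the two ends of the path. The path also shows a reaction energy of -15.0 kcal/mol at B3LYP-D3(BJ)/def2-SVP in the gas phase, in electronic energy, between the minima at the two ends of the path.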